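The question is which bonds change in the step `CC/[CH:3]=[CH:1]/[CH:2]=[CH:7]\[CH:4]=[CH2:8]>>CC[C@@H:3]1[CH2:8][CH:4]=[CH:7][CH:2]=[CH:1]1`, and how high its barrier stands. An ethyl group and one hydrogen sit on C3, at one end of a chain of six carbons, and the other end, C8, is an unsubstituted methylene carbon. The four carbons between them, C1, C2, C7 and C4, each carry one hydrogen and no other group. The step drawn here, read from left to right, is a 6 pi electrocyclic ring closure.

The chain runs C3, C1, C2, C7, C4, C8. Its three double bonds are C3-C1, C2-C7 and C4-C8, and the single bonds C1-C2 and C7-C4 join them. As drawn, the ethyl group and C2 stand on opposite sides of the C3-C1 double bond, while C1 and C4 stand on the same side of the central C2-C7 double bond.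

The two chain ends are the reacting atoms, and C8-C3 forms between them, joining the methylene carbon to the carbon that bears the ethyl group. C3-C1 drops to a single bond, C7-C2 drops to a single bond, and C8-C4 drops to a single bond. C2-C1 rises to a double bond, and C4-C7 rises to a double bond. Every carbon keeps its hydrogens, and the ethyl group keeps its own bonds.

The product is a cyclohexadiene, a ring of six carbons closed by the new bond. C3 is now a stereocentre, drawn as one enantiomer, and C8 is a ring methylene group.

Barriers from the reactant at its lowest located minimum, in electronic energy, in the gas phase, on geometries optimised at B3LYP-D3(BJ)/def2-SVP. Between M06-2X/def2-TZVP and ωB97M-V/def2-TZVP this step's barrier moves by -0.4 kcal/mol: from 31.4 kcal/mol to 31.0 kcal/mol. Of its class 171 steps are computed alike: for them that move has a median of -0.4 kcal/mol, and eight of ten lie between -1.0 kcal/mol and +0.2 kcal/mol: this step lies inside that span. Between M06-2X/def2-TZVP and ωB97M-V/def2-TZVP the class's median move is small, -0.4 kcal/mol: on a next step of this class computed alike it is the allowance that counts: 0.6 kcal/mol around the barrier at M06-2X/def2-TZVP with the median added, as in eight of ten or more of these steps. On this step itself 31.4 kcal/mol with the median added gives 31.0 kcal/mol, 0.0 kcal/mol from the 31.0 kcal/mol at ωB97M-V/def2-TZVP: within that allowance; taken as it is, the barrier at M06-2X/def2-TZVP misses that at ωB97M-V/def2-TZVP by 0.4 kcal/mol; this step is itself among the 171 steps counted.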